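What could a forecaster see here? It had the structures, the bonds that change and the question asked, and it had no number from the calculation. The reaction on the table is `Cl[C:8]([CH:3]=[C:5]=[O:6])=[O:4].C[C:1](c1c(F)c(F)c(F)c(F)c1F)=[O:7]>>C[C@:1]1(c2c(F)c(F)c(F)c(F)c2F)[O:4][C:8](Cl)=[CH:3][C:5](=[O:6])[O:7]1`. As drawn, from left to right, this step is a [4+2] cycloaddition of an alpha-oxoketene with a carbonyl compound to a 1,3-dioxin-4-one. Partner A is `[O:6]=[C:5]=[CH:3][C:8](=[O:4])Cl`, which bears C3, O4, C5, O6 and C8, and partner B is `C[C:1](=[O:7])c1c(F)c(F)c(F)c(F)c1F`, which bears C1 and O7.

What can be read off the drawing? In partner A, C8 carries the chlorine and O4, C5 carries O6, and C3 joins C8 to C5. In partner B, C1 carries a methyl group and the pentafluorophenyl group, and it is double-bonded to O7. Two bonds form, O4-C1 and C5-O7. The product holds a six-membered ring. C8-C3 rises to a double bond. O4-C8, C3-C5 and C1-O7 each drop to a single bond.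

From there the forecaster had to reason without help. The forecaster reasoned that the ketene carbon C5 was strongly electrophilic, because the chlorocarbonyl group on C8 pulled electron density out of the conjugated system. O7 should therefore attack C5 ahead of all else, and C5-O7 should already be short at the saddle point. The forecaster expected O4 to close onto C1 only afterwards, and it expected O4-C1 to be still long there. The pentafluorophenyl group should make C1 a good acceptor for O4 but should draw density away from O7. The forecaster judged a ketone to be a reluctant partner, but it reasoned that partner A was reactive enough to make up for that. The forecaster concluded that one advanced bond and one weak bond would average out to a saddle point in the middle of the path.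

What has to be pinned down now is the height of the climb, and that needs a frame: the level is ωB97M-V/def2-TZVP//B3LYP-D3(BJ)/def2-SVP in the gas phase and the energies are given in electronic energy, unless something else is named; a barrier is counted from the complex of the two partners. The calculation gives a barrier of 13.1 kcal/mol in electronic energy above the complex of the two partners at ωB97M-V/def2-TZVP//B3LYP-D3(BJ)/def2-SVP in the gas phase. The blind forecast of 17.0 kcal/mol for the barrier in electronic energy above the complex of the two partners at ωB97M-V/def2-TZVP//B3LYP-D3(BJ)/def2-SVP in the gas phase was 3.9 kcal/mol too high.

And where does the path end? Next comes a -7.3 kcal/mol reaction energy in electronic energy between the minima at the two ends of the path at ωB97M-V/def2-TZVP//B3LYP-D3(BJ)/def2-SVP in the gas phase.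

What does the saddle point demand of each partner? The electronic distortion energy of partner A at B3LYP-D3(BJ)/def2-SVP in the gas phase, 24.2 kcal/mol, is larger than that of partner B, 4.9 kcal/mol. Against this stands an electronic interaction energy of -29.2 kcal/mol between the two distorted partners at the transition state at B3LYP-D3(BJ)/def2-SVP in the gas phase.

The energies leave the geometry open, so the two new bonds need a look of their own. The optimised structure has C5-O7 at 1.69 Å at the transition state. The forecast of 1.75 Å for C5-O7 was 0.06 Å too long, which counts as a hit. The other new bond stands with O4-C1 at 2.19 Å. The forecast of 2.15 Å for O4-C1 was 0.04 Å too short, which counts as a hit. The yardstick for both is the product: C5-O7 at 1.39 Å at the product end of the path and O4-C1 at 1.46 Å.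

A distance alone cannot say how much bond is there. That takes bond orders, and here bond orders are Wiberg bond orders in the IAO basis and charges are IAO charges, at B3LYP-D3(BJ)/def2-SVP. The bond order of O4-C1 at the transition state, 0.16, is smaller than that of C5-O7, 0.51.

What of the bonds that the partners bring along? Partner A has C8-C3 with a bond order of 1.30 at the transition state, C3-C5 with a bond order of 1.33 and O4-C8 with a bond order of 1.61. Partner B has C1-O7 with a bond order of 1.49.

Has charge passed between the partners by this point? Partner B has given up 0.27 e of charge at the transition state, and partner A has taken up 0.27 e of charge at the transition state.

One question remains: how far along the path does the saddle point stand? C5-O7 has covered 52% of the way to its product bond order at the transition state, and O4-C1 has covered 19% of the way to its product bond order. On average the two forming bonds stand at 36% of their change in bond order, with a synchronicity of 0.53 at the transition state beside it. The blind forecast that the transition state would be central does not hold: the saddle point is early.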